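Look with me at the reaction as drawn: `CC(C)C[C:4]#[CH:7].C1CO[BH:3]O1>>CC(C)C[C:4](=[CH2:7])[B:3]1OCCO1`. The step drawn here, read from left to right, is a hydroboration of an alkyne by a free monomeric borane, boron and hydrogen adding to one side over four centres. What sits at the reacting atoms? In the alkyne `[CH:7]#[C:4]CC(C)C`, C4 carries a methylene group that leads on to a carbon with two methyl groups, and C7, the terminal carbon of the triple bond, carries one hydrogen of its own. And the borane `[BH:3]1OCCO1`? Its boron, B3, bears H3 and two oxygen atoms, and a two-carbon bridge links those oxygen atoms, closing a five-membered ring of B3, two oxygens and two carbons. Which bonds change? The C4-B3 bond forms, the C7-H3 bond forms, and the B3-H3 bond breaks. You see C4-C7 drawn as a triple bond in the alkyne and as a double bond in the product `[CH2:7]=[C:4](CC(C)C)[B:3]1OCCO1`. What does each reacting atom bear now? C4 holds the boron ring and the alkyl chain, and C7 is a methylene end carrying the former H3 and its original hydrogen. Both barriers are electronic energies in the gas phase, counted from the separated molecules, on geometries from B3LYP-D3(BJ)/def2-SVP. The barrier of this step: 30.9 kcal/mol at B3LYP-D3(BJ)/def2-SVP; 36.5 kcal/mol at B3LYP-D3(BJ)/def2-TZVP; the move, +5.6 kcal/mol. The moves of 126 steps computed alike in its class have the median +4.9 kcal/mol; eight of ten moves range from +3.5 kcal/mol to +6.2 kcal/mol: this step lies inside that span. For a next step of this class computed alike: add the class's median to the barrier at B3LYP-D3(BJ)/def2-SVP and allow for 1.4 kcal/mol: in eight of ten or more of these steps the sum lay that near the barrier at B3LYP-D3(BJ)/def2-TZVP. Left as they are, this step's two barriers are 5.6 kcal/mol apart; the sum with the median is 35.8 kcal/mol, 0.7 kcal/mol the distance left: within the allowance. None of the 126 steps counted is this step.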